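`[CH:9]#[N+:4][CH2-:3].CC[C:7]#[CH:2]>>CC[C:7]1=[CH:2][CH:9]=[N:4][CH2:3]1`

`[CH:9]#[N+:4][CH2-:3].COC[C:7]#[CH:2]>>COC[C:7]1=[CH:2][CH:9]=[N:4][CH2:3]1`

Read from left to right, both reactions drawn here are of one class: each is a 1,3-dipolar cycloaddition of a nitrile ylide to an alkyne.

Swap one group on the alkyne and the ethyl member becomes the methoxymethyl member; the rest of the drawing stays put. In both, the nitrile ylide is the same small molecule: C9 carries one hydrogen and a triple bond to the positively charged N4, and C3 is a methylene end carrying the negative charge. Its partner is a terminal alkyne, with C2 as the end carbon bearing hydrogen and C7 as the inner carbon bearing the group. Two bonds form, C9-C2 and C3-C7, and none breaks. C2-C7 drops to a double bond. The changed group sits directly on C7, an atom that gains a bond. Each group starts with a methylene on C7; the next atom out is a methyl carbon in the ethyl member and the methoxy oxygen in the methoxymethyl member. Each product is a five-membered ring with one nitrogen and two double bonds. In it C7 is double-bonded to C2, N4 is double-bonded to C9, and C3 is a ring methylene bonded to N4.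

At 1.0 kcal/mol or less a gap counts as too close to call; electronic energy and the gas phase apply to every barrier here; both members' barriers are counted from the separated molecules; both levels use one set of geometries, optimised at B3LYP-D3(BJ)/def2-SVP.

At M06-2X/def2-TZVP the calculation gives 10.7 kcal/mol for the ethyl member and 8.1 kcal/mol for the methoxymethyl member; the gap is 2.6 kcal/mol, and the lower barrier is the methoxymethyl member's.

At ωB97M-V/def2-TZVP one finds a barrier of 10.4 kcal/mol for the ethyl member and of 7.8 kcal/mol for the methoxymethyl member: the methoxymethyl member has the lower barrier, by 2.6 kcal/mol.

The ethyl member's barrier moves by -0.3 kcal/mol from M06-2X/def2-TZVP to ωB97M-V/def2-TZVP, the methoxymethyl member's by -0.3 kcal/mol: taken as the methoxymethyl member's barrier less the ethyl member's, the gap is -2.6 kcal/mol before the change and after, the same to the tenth.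

Among 327 counted pairs that 302 reactions of the class form, the median size of a barrier's move is 0.4 kcal/mol, that of a gap's move 0.2 kcal/mol; 0.3 kcal/mol or less is the move of eight gaps in ten; 203 of the pairs have a gap that is called at M06-2X/def2-TZVP: at ωB97M-V/def2-TZVP the order is kept in 195 of these, turned round in none and too close to call in 8; this pair is among those counted.

Where a further pair of the class comes in, carry the gap over from M06-2X/def2-TZVP to ωB97M-V/def2-TZVP unchanged and allow 0.3 kcal/mol, which covers eight cases of ten; a single barrier is another matter: its median move, 0.4 kcal/mol, is at least twice the gap's, 0.2 kcal/mol; what is counted is what the change of level does to a pair's gap, not the error of either level.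

The gap of this pair moves by 0.0 kcal/mol, which lies within the 0.3 kcal/mol that covers eight cases of ten; the order of the two holds, with the methoxymethyl member the lower at M06-2X/def2-TZVP as at ωB97M-V/def2-TZVP.

How often such an estimate holds was counted on some computed cases of the class; for further cases it may hold less often.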